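Question: in `C[C:7]1=[CH:8][CH2:11][CH2:1][CH:2]=[C:5]1c1cccnc1.Cl[C:4]#[CH:12]>>C[c:7]1[cH:8][cH:11][cH:1][cH:2][c:5]1-c1cccnc1.Cl[CH:4]=[CH2:12]`, which bonds have to be made and broken, and what barrier does the calculation give for the step?

H11-C12 and H1-C4 have to be made; H11-C11 and C1-H1 have to be broken. As drawn, from left to right, this step is a transfer of two hydrogens from a cyclohexadiene to an alkyne, drawn as one step.

The hydrogen source is a six-membered carbon ring with double bonds at C7-C8 and C2-C5, linked through the single bond C5-C7. C7 bears a methyl group. C5 bears a pyridine ring, bound through a carbon one atom removed from the ring nitrogen. C8 and C2 each bear one hydrogen. C11 and C1 are neighbouring methylene carbons that complete the ring between C8 and C2; H11 is one of the two hydrogens on C11, and H1 is one of the two on C1. The hydrogen acceptor is chloroethyne: C4 bears the chlorine, C12 bears one hydrogen, and the two carbons share a triple bond.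

C11-C1 gains double-bond character, as do C11-C8, C1-C2 and C5-C7. C7-C8 and C2-C5, drawn double in the reactant, become bonds of a benzene ring, and the triple bond C12-C4 becomes a double bond. New in the one product is that benzene ring of C7, C8, C11, C1, C2 and C5, where C11 and C1 now bear one hydrogen each. New in the other, chloroethene, are the former H1 on C4, beside the chlorine, and the former H11 on C12, beside its own hydrogen.

Barriers from the separated molecules, in electronic energy, in the gas phase, on geometries optimised at B3LYP-D3(BJ)/def2-SVP. -0.2 kcal/mol: by so much this step's barrier moves from M06-2X/def2-TZVP, 33.5 kcal/mol, to ωB97M-V/def2-TZVP, 33.3 kcal/mol. In its class 46 steps are computed alike, median move 0.0 kcal/mol; the middle eight tenths reach from -0.4 kcal/mol to +0.6 kcal/mol: this step lies inside that span. A small median move, 0.0 kcal/mol: the allowance is what to mind; the class's median added to the barrier at M06-2X/def2-TZVP estimates the barrier at ωB97M-V/def2-TZVP for a next step computed alike, 0.6 kcal/mol being the allowance: in the class itself that held for eight of ten or more of the steps. The bare distance between this step's two barriers is 0.2 kcal/mol; with the median added the sum reads 33.5 kcal/mol and misses by 0.2 kcal/mol: within the allowance. The 46 steps counted include this step.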